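In `C1COC(/[N:7]=[CH:6]/[CH:5]=[CH:1]\[O:4][SiH3:9])O1>>C1COC([N:7]([SiH3:9])/[CH:6]=[CH:5]\[CH:1]=[O:4])O1`, the bond to make is N7-Si9 and the bond to break is O4-Si9.

As drawn, from left to right, this step is a 1,5-shift of a silyl group from oxygen to nitrogen.

What is the reactant? It is an open chain of five atoms, O4, C1, C5, C6 and N7, with a silyl group on O4 at one end. Si9 carries three hydrogens and is bound to O4 alone. C1 bears one hydrogen and a double bond to C5, drawn cis, with O4 and C6 on the same side. A single bond joins C5 to C6, and C6 is the imine carbon, double-bonded to N7.

What sits at N7 beyond that double bond? N7 carries no hydrogen. Its one further substituent is a saturated five-membered ring with two oxygen atoms, attached through the ring carbon that lies between them.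

Which bonds of the chain change as drawn? C1-O4 rises to a double bond and C5-C1 drops to a single bond. C6-C5 rises to a double bond and N7-C6 drops to a single bond.

What is new in the product? It holds an aldehyde at C1, with O4 as the carbonyl oxygen, and N7 now bears three single bonds: to Si9, to C6 and to the ring carbon.

Both barriers count from the reactant at its lowest located minimum, at B3LYP-D3(BJ)/def2-SVP, with geometries and harmonic frequencies of that level, as an ideal gas at 298.15 K and 1 atm; in this class one molecule passes through the saddle point. To reach a free energy of activation the electronic barrier is corrected for zero-point energy, for thermal enthalpy and, through minus the temperature times its change, for entropy. The electronic barrier of this step, 18.7 kcal/mol, becomes 19.1 kcal/mol in free energy: the correction amounts to +0.4 kcal/mol. The entropy term alone comes to +1.2 kcal/mol: a single molecule keeps its translation and nearly all its rotation on the way to the saddle point. Over 65 counted steps of the class: a median correction of +2.3 kcal/mol, +1.5 kcal/mol to +3.5 kcal/mol for four in five; this step's correction lies under that range. An estimate for a further step of the class: its electronic barrier and 2.3 kcal/mol on top, give or take 1.2 kcal/mol; at least four counted steps in five bear that out. Here: 21.0 kcal/mol by the sum, 19.1 kcal/mol by the calculation: 1.9 kcal/mol apart, outside the margin.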